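I read the drawn structures before anything else. One reactant is `O[CH:5]=[O:1]`. C5 carries a hydrogen, a hydroxyl group and the double bond to O1. The other reactant is `C/[CH:8]=[C:6](/C)N`. C6 carries an amino group and a methyl group. C8 carries a methyl group and a hydrogen. C6 and C8 are drawn with a double bond between them.

Now the product, `C[C@H:8]1[C@@H:5](O)[O:1][C@@:6]1(C)N`. It holds a ring of four atoms: C8, C5, O1, C6. Two bonds form: C8-C5 is a new bond, and C6-O1 is a new bond. C6-C8 drops to a single bond. C5-O1 drops to a single bond. The amino group stays on C6 and the hydroxyl group stays on C5.

What would one expect from this? The forecaster reasoned that the amino group on C6 pushes electron density onto C8. It reasoned that C5 would be the electrophilic partner and that the hydroxyl group would do little against that. The forecaster pictured positive charge on C6, steadied by the amino group, and negative charge on O1. The forecaster concluded that C8-C5 should be further along at the saddle point than C6-O1, and that C6-O1 should be more a contact than a bond. For the barrier, the forecaster thought that charge separation without solvent, the small ring and the lost carbonyl pi bonding would cost energy. It reasoned that the amino group would bring that cost down.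

The RGD1 data set gives the saddle point and the energies: electronic energies at B3LYP-D3/TZVP in the gas phase, each side as the set optimised it, each molecule on its own. Ours, on the set's geometries, are the bond orders (Wiberg, IAO basis) and the IAO charges, at B3LYP-D3(BJ)/def2-SVP. The set assigned the saddle point to this reaction with a trained classifier, and it reports no path followed from it at a DFT level.

I take the geometry next. The four reacting atoms form a ring of four at the saddle point, and the optimised structure has 1.66 Å for C8-C5 and 2.30 Å for C6-O1 at the transition state. For the carbon-carbon distance, the forecast of 2.05 Å for C8-C5 was 0.39 Å too long. The carbon-oxygen contact gets its own check: the forecast of 2.55 Å for C6-O1 was 0.25 Å too long.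

How far has each bond come? In bond-order terms, C8-C5 has made 79% of its change in bond order, and C6-O1 has made 19% of its change in bond order. The blind forecast that C8-C5 would be further along than C6-O1 at the transition state holds: at the transition state, C6-O1 is less advanced than C8-C5. I also note the spread between them: the calculation gives a synchronicity of 0.39 at the transition state.

Where does the saddle point stand between the two sides? On average the two forming bonds stand at 49% of their change in bond order at the transition state, and this is a central transition state.

How high is the climb? The computed answer is a barrier of 32.3 kcal/mol above the separate reactants. On that height: the blind forecast of 23.0 kcal/mol for the barrier was 9.3 kcal/mol too low.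

Now the two sides. The step comes with a reaction energy of 2.3 kcal/mol. The way back has a reverse barrier above the product that comes to 30.0 kcal/mol.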